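`COC[N:1]=[N+:9]=[N-:8].CO[C:7](C)=[CH2:5]>>COC[N:1]1[N:9]=[N:8][CH2:5][C@:7]1(C)OC`

`C=C[N:1]=[N+:9]=[N-:8].CO[C:7](C)=[CH2:5]>>C=C[N:1]1[N:9]=[N:8][CH2:5][C@:7]1(C)OC`

The two reactions shown share their class: either one, taken from left to right as drawn, is a 1,3-dipolar cycloaddition of an azide to an alkene.

Single change between the two: the group on N1, methoxymethyl in the methoxymethyl member, vinyl in the vinyl member. Left-hand side, each member: two separate molecules. One is the azide, the chain N1, N9, N8, with a positive formal charge on N9 and a negative one on N8. The other is the alkene, its C7 carrying a methoxy group and a methyl group and double-bonded to the methylene carbon C5. Right-hand side, each member: one molecule, a five-membered ring of N1, N9, N8, C5 and C7, with the formal charges gone. The bond changes are the same in both members. New bonds: N1-C7 forms and N8-C5 forms. Nothing is cut outright, but N1-N9 drops to a single bond and C7-C5 drops to a single bond. Now the changed group. On the left it is bonded through a carbon straight to N1, the end atom of the azide chain, and N1 is an atom whose bonds change. On the right it sits on that same N1, now a ring atom bonded to N9 and C7.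

Lower means further towards the negative; at 1.0 kcal/mol or less apart, two reaction energies are too close to call; the reaction energies compared are electronic ones, for the gas phase; for both members the reaction energy is taken between the separate, relaxed molecules of the two sides, right-hand side less left-hand side; reactants and products keep the structures optimised at B3LYP-D3(BJ)/def2-SVP, at whichever level their energy is computed.

The reaction energies at M06-2X/def2-TZVP are -26.8 kcal/mol (the methoxymethyl member) and -28.2 kcal/mol (the vinyl member): a difference of 1.4 kcal/mol, and the vinyl member lies lower.

At ωB97M-V/def2-TZVP the methoxymethyl member shows a reaction energy of -30.2 kcal/mol, the vinyl member one of -31.3 kcal/mol; the vinyl member's reaction energy is the lower of the two, by 1.1 kcal/mol.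

The vinyl member's reaction energy less the methoxymethyl member's equals the energy of an exchange on paper, in which the vinyl member's reaction runs forwards and the methoxymethyl member's backwards.

Between M06-2X/def2-TZVP and ωB97M-V/def2-TZVP the shifts in reaction energy are -3.4 kcal/mol for the methoxymethyl member, -3.1 kcal/mol for the vinyl member; the difference between the two changes by 0.3 kcal/mol, from -1.4 kcal/mol to -1.1 kcal/mol.

For 837 counted pairs from 758 reactions of the class, signs aside, the median is 3.3 kcal/mol for a reaction energy's shift and 0.2 kcal/mol for a difference's change, and 0.4 kcal/mol bounds the change in eight pairs out of ten; for the 538 pairs that can be ranked at M06-2X/def2-TZVP, the ranking at ωB97M-V/def2-TZVP is the same in 514, reversed in none and too close to call in 24; this pair was itself counted for the class.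

On a further pair from this class, take the difference at ωB97M-V/def2-TZVP to be its value at M06-2X/def2-TZVP: within 0.4 kcal/mol of that value eight times out of ten; the ranking is kept in 514 of 538 ranked pairs; one reaction energy alone shifts by 3.3 kcal/mol in the median, at least double the 0.2 kcal/mol of a difference; agreement between the two settings is counted; the accuracy of either level is a separate matter.

The rule, applied to this pair, misses by 0.3 kcal/mol, within the 0.4 kcal/mol allowed; the vinyl member stays the lower member, at M06-2X/def2-TZVP and at ωB97M-V/def2-TZVP.

How often such an estimate holds was counted on some computed cases of the class; for further cases it may hold less often.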